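`c1ccc([C:4]#[N+:1][CH2-:5])cc1.FC[C:6]#[CH:9]>>FC[C:6]1=[CH:9][C:4](c2ccccc2)=[N:1][CH2:5]1`

`c1ccc([C:4]#[N+:1][CH2-:5])cc1.FC(F)(F)C[C:6]#[CH:9]>>FC(F)(F)C[C:6]1=[CH:9][C:4](c2ccccc2)=[N:1][CH2:5]1`

As drawn, from left to right, either reaction is a 1,3-dipolar cycloaddition of a nitrile ylide to an alkyne.

What stays the same in both reactions is the nitrile ylide: a benzene ring on C4, C4 triply bonded to a positively charged N1, and N1 bonded to a methylene end, C5, that carries the negative charge. The alkyne is built alike in the fluoro member and the trifluoromethyl member as well: a terminal alkyne with its hydrogen on C9 and a methylene carbon on C6.

The bond work is also shared. C4 forms a new bond to C9, and C5 forms a new bond to C6. C9-C6 drops to a double bond, and the carbon-nitrogen triple bond of the ylide ends as a double bond. No link between two atoms is lost.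

The fluoro member has one fluorine on the methylene carbon attached to C6. The trifluoromethyl member has a trifluoromethyl group on that same methylene carbon. That is the one change between the two reactions. It sits one carbon away from C6, an atom that gains a bond, and the methylene carbon carrying it forms no new bond.

Each product is a neutral five-membered ring holding one nitrogen. C5 ends as a ring methylene between N1 and C6, the benzene ring stays on C4, and the side chain stays on C6.

Two barriers that lie 1.0 kcal/mol or less apart count as too close to call; the kind of energy and the level stay the same throughout: electronic energy, at B3LYP-D3(BJ)/def2-SVP; no structure is optimised anew in the solvent model: the geometries are the gas-phase ones; either member's barrier starts from the separated molecules.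

The fluoro member's barrier stands at 2.6 kcal/mol and the trifluoromethyl member's at 4.6 kcal/mol in the gas phase; the fluoro member's is the lower by 2.0 kcal/mol.

The fluoro member comes to a barrier of 3.3 kcal/mol in a conductor-like polarizable continuum model of acetonitrile, the trifluoromethyl member to one of 5.9 kcal/mol: the two lie 2.6 kcal/mol apart, and the fluoro member has the lower barrier.

Between the gas phase and the conductor-like model of acetonitrile the two barriers move by +0.7 kcal/mol (the fluoro member) and +1.3 kcal/mol (the trifluoromethyl member); with its sign, as the trifluoromethyl member's barrier less the fluoro member's, the gap reads +2.0 kcal/mol and then +2.6 kcal/mol: a move of 0.6 kcal/mol.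

Across 136 counted pairs of 153 reactions in this class, a barrier's move has a median size of 1.8 kcal/mol, a gap's move one of 0.5 kcal/mol, and eight of ten gaps move by no more than 0.9 kcal/mol; among the 99 pairs with a called gap in the gas phase the order is the same in the conductor-like model of acetonitrile for 89, the other way round for none and too close to call for 10; the count takes in this pair too.

Turning to a further pair of the class, the gap in the conductor-like model of acetonitrile is usually found within 0.9 kcal/mol of the gap in the gas phase; the barriers themselves move at least twice as far: 1.8 kcal/mol in the median against 0.5 kcal/mol; these numbers leave aside how near the continuum model comes to the truth.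

This pair's own move of the gap, 0.6 kcal/mol, lies within the 0.9 kcal/mol that covers eight cases of ten; and the order stands: the lower barrier is the fluoro member's in the gas phase and in the conductor-like model of acetonitrile.

How often such an estimate holds was counted on some computed cases of the class; for further cases it may hold less often.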